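Start with what is drawn: `c1coc(/[CH:8]=[CH:4]/[CH:1]=[CH2:7])c1.FC(F)C[CH:5]=[O:2]>>FC(F)C[C@H:5]1[CH2:7][CH:1]=[CH:4][C@H:8](c2ccco2)[O:2]1`. C8 bears the furan ring, C7 is a bare methylene end, and the aldehyde carbon C5 bears a difluoroethyl chain beside O2.

The step drawn here, read from left to right, is a hetero-Diels-Alder reaction of a diene with a heterodienophile.

What must change? C7-C5 and C8-O2 form, C5-O2 drops to a single bond, C7-C1 and C4-C8 drop to single bonds, and C1-C4 rises to a double bond. The product has a six-membered ring.

What could one estimate from these structures alone? The forecaster reasoned that the two fluorines make C5 more electrophilic. It reasoned that the furan ring makes the diene more nucleophilic. The forecaster expected these effects to bring the barrier below that of a plain diene with a plain aldehyde, but an uncatalysed reaction of a carbonyl group should still be demanding. The forecaster reasoned that trading two pi bonds for two sigma bonds should release energy. It thought that the lost conjugation between diene and furan should spend part of that gain.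

An energy means little until its terms are fixed. Here the level is ωB97M-V/def2-TZVP//B3LYP-D3(BJ)/def2-SVP in the gas phase, energies are told in electronic energy and a barrier is measured from the separated molecules, save where something else is named.

How high is the saddle point, then? The calculation gives a 22.1 kcal/mol barrier above the separated molecules, in electronic energy at ωB97M-V/def2-TZVP//B3LYP-D3(BJ)/def2-SVP in the gas phase. The blind forecast of 24.0 kcal/mol for the barrier in electronic energy above the separated molecules at ωB97M-V/def2-TZVP//B3LYP-D3(BJ)/def2-SVP in the gas phase came out 1.9 kcal/mol too high, which counts as a hit.

But is that the only honest starting point? The complex of the two partners offers a second one, and from it the same saddle point stands at a 23.3 kcal/mol barrier above the complex of the two partners, in electronic energy at ωB97M-V/def2-TZVP//B3LYP-D3(BJ)/def2-SVP in the gas phase.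

How far apart do the two zeros lie at the level of the geometry? Counted from the complex of the two partners the barrier in electronic energy at B3LYP-D3(BJ)/def2-SVP in the gas phase is 4.1 kcal/mol higher than counted from the separated molecules. One caution: in a basis of this size each partner borrows the other's basis functions once the two are close, which lowers the complex and the transition state by a few kcal/mol against the separated molecules (basis-set superposition).

Now a separate question: what does the method of the energy do when the structures stay fixed? Keeping the structures of the saddle point and of the minima on both sides as B3LYP-D3(BJ)/def2-SVP gave them, the barrier in electronic energy above the separated molecules in the gas phase is 15.4 kcal/mol at B3LYP-D3(BJ)/def2-SVP, 22.4 kcal/mol at B3LYP/6-31G(d), 20.4 kcal/mol at B3LYP-D3(BJ)/def2-TZVP, 23.1 kcal/mol at M06-2X/def2-TZVP and 22.1 kcal/mol at ωB97M-V/def2-TZVP. How large is each departure from the reference? With B3LYP-D3(BJ)/def2-SVP as the reference, B3LYP/6-31G(d)//B3LYP-D3(BJ)/def2-SVP gives a barrier, counted from the separated molecules, that is 7.0 kcal/mol higher, in electronic energy in the gas phase. Next, with B3LYP-D3(BJ)/def2-SVP as the reference, B3LYP-D3(BJ)/def2-TZVP//B3LYP-D3(BJ)/def2-SVP gives a barrier, counted from the separated molecules, that is 5.0 kcal/mol higher, in electronic energy in the gas phase. Finally among the levels, with B3LYP-D3(BJ)/def2-SVP as the reference, M06-2X/def2-TZVP//B3LYP-D3(BJ)/def2-SVP gives a barrier, counted from the separated molecules, that is 7.7 kcal/mol higher, in electronic energy in the gas phase.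

What does a surrounding continuum do to the count? The barrier, counted from the separated molecules, rises by 1.1 kcal/mol on the way from the gas phase into a conductor-like polarizable continuum model of toluene, at B3LYP-D3(BJ)/def2-SVP, in electronic energy, and the barrier, counted from the separated molecules, rises by 1.3 kcal/mol on the way from the gas phase into the SMD (solvation model based on density) continuum model of toluene, at B3LYP-D3(BJ)/def2-SVP, in electronic energy. The other medium supplies a further pair: the barrier, counted from the separated molecules, rises by 2.0 kcal/mol on the way from the gas phase into a conductor-like polarizable continuum model of acetonitrile, at B3LYP-D3(BJ)/def2-SVP, in electronic energy, and the barrier, counted from the separated molecules, rises by 2.3 kcal/mol on the way from the gas phase into the SMD (solvation model based on density) continuum model of acetonitrile, at B3LYP-D3(BJ)/def2-SVP, in electronic energy.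

Where does the step lead? The path ends with a -23.2 kcal/mol reaction energy between the minima at the two ends of the path, in electronic energy at ωB97M-V/def2-TZVP//B3LYP-D3(BJ)/def2-SVP in the gas phase. The geometry's own level gives a -17.8 kcal/mol reaction energy between the minima at the two ends of the path, in electronic energy at B3LYP-D3(BJ)/def2-SVP in the gas phase. The calculation also yields a -26.0 kcal/mol reaction energy between the separate, relaxed molecules of the two sides, in electronic energy at ωB97M-V/def2-TZVP//B3LYP-D3(BJ)/def2-SVP in the gas phase. The blind forecast of -17.0 kcal/mol for the reaction energy in electronic energy between the separate, relaxed molecules of the two sides at ωB97M-V/def2-TZVP//B3LYP-D3(BJ)/def2-SVP in the gas phase came out 9.0 kcal/mol too high.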